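`CC(=O)c1ccc([C:8](=O)[O:9]/[CH:5]=[CH:7]\[C:6](C)=[O:1])cc1>>CC(=O)c1ccc([C:8](=O)[O:1]/[C:6](C)=[CH:7]\[CH:5]=[O:9])cc1`

`COc1cccc([C:8](=O)[O:9]/[CH:5]=[CH:7]\[C:6](C)=[O:1])c1>>COc1cccc([C:8](=O)[O:1]/[C:6](C)=[CH:7]\[CH:5]=[O:9])c1`

Taken from left to right as drawn, the one reaction is a 1,5-shift of an acyl group between the two oxygens of an enol ester of a 1,3-dicarbonyl compound and so is the other.

The 4-acetylphenyl member and the 3-methoxyphenyl member are built on the same labelled chain of O9, C5, C7, C6 and O1, with a methyl group on C6 and one hydrogen on each of C5 and C7. On the left-hand side of each reaction stands an enol ester: C8 carries a doubly bonded oxygen and an aryl group, and it is joined through O9 to C5. There, C5 is double-bonded to C7, C7 is single-bonded to C6, and C6 is a ketone carbon double-bonded to O1. On the right-hand side stands an isomeric enol ester: C8 is joined through O1 to C6, C6 is double-bonded to C7, and C5 is an aldehyde carbon double-bonded to O9. In both reactions O1-C8 is the new bond and O9-C8 is lost. C6-C7 rises to a double bond, and C5-O9 rises to a double bond. O1-C6 drops to a single bond, and C7-C5 drops to a single bond. The one group that is changed is the aryl group on C8: 4-acetylphenyl in the 4-acetylphenyl member, 3-methoxyphenyl in the 3-methoxyphenyl member. On both sides of each reaction this group sits directly on C8, an atom whose bonds change. Its acetyl or methoxy substituent lies further off, on the ring, para or meta to the ring carbon bonded to C8.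

Right-hand side less left-hand side, taken between the reactant and the product, each at its lowest located minimum: that is either member's reaction energy; lower means more negative or less positive, and a lower member is named only where the two differ by more than 1.0 kcal/mol; at neither level is a structure relaxed again: reactants and products stand as optimised at B3LYP-D3(BJ)/def2-SVP; the reaction energies compared are electronic ones, for the gas phase.

The 4-acetylphenyl member's reaction energy at M06-2X/def2-TZVP amounts to 5.2 kcal/mol, the 3-methoxyphenyl member's to 3.7 kcal/mol: the 3-methoxyphenyl member is lower in reaction energy by 1.5 kcal/mol.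

Taken at ωB97M-V/def2-TZVP, the reaction energy is 5.4 kcal/mol in the 4-acetylphenyl member's case and 3.8 kcal/mol in the 3-methoxyphenyl member's: the 3-methoxyphenyl member is lower in reaction energy by 1.6 kcal/mol.

Subtracting the 4-acetylphenyl member's reaction energy from the 3-methoxyphenyl member's gives the energy of a formal exchange: the 3-methoxyphenyl member's reaction forwards, the 4-acetylphenyl member's backwards.

The step from M06-2X/def2-TZVP to ωB97M-V/def2-TZVP changes the reaction energy of the 4-acetylphenyl member by +0.2 kcal/mol and that of the 3-methoxyphenyl member by +0.1 kcal/mol: the difference goes from -1.5 kcal/mol to -1.6 kcal/mol, a change of 0.1 kcal/mol.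

For this class the count runs over 310 pairs, which draw on 234 reactions: this change of level shifts a reaction energy by 0.1 kcal/mol and the difference within a pair by 0.2 kcal/mol, median sizes; in eight pairs out of ten the difference changes by at most 0.3 kcal/mol; ranking is possible at M06-2X/def2-TZVP for 93 pairs: at ωB97M-V/def2-TZVP the ranking comes out the same in 84, opposite in none, too close to call in 9; that count includes this pair.

For one more pair from the class, the difference at ωB97M-V/def2-TZVP can be put equal to the one at M06-2X/def2-TZVP, a rule that is off by 0.3 kcal/mol or less eight times out of ten; of the 93 ranked pairs the ranking survives in 84; here the difference is no steadier than a single reaction energy, whose median shift is 0.1 kcal/mol against 0.2 kcal/mol; what is measured is the change of level, not the error of either level.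

This pair's own difference changes by 0.1 kcal/mol between the two settings, within the rule's 0.3 kcal/mol; the ranking is the same both times: the 3-methoxyphenyl member lies lower at M06-2X/def2-TZVP and at ωB97M-V/def2-TZVP.

How often such an estimate holds was counted on some computed cases of the class; for further cases it may hold less often.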